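How high is the barrier to swinging the chlorophenyl ring past its neighbour in these compounds? Before any energy, go to the drawings, and begin by naming the motion. The step, each time, is the passage of two joined aromatic rings through one plane. Every value in this answer has a single origin. The origin of both energies and geometries is a neural network potential named OrbMol v2.

Now take `C1C(N[c:2]2[c:5](-[c:4]3[cH:6]ccc[c:7]3[Cl:3])[n:1]c3n2cc(Br)cc3)CCCC1`, compound P. Its axis, C4-C5, joins a benzene ring carrying a chlorine to an imidazopyridine core, and that core holds a bromine on its pyridine ring and a cyclohexyl group on an amine nitrogen. Of the four atoms beside the axis of compound P, C2 bears a nitrogen substituent, N1 is bare, C7 bears a chlorine and C6 bears a hydrogen. Now picture the chlorophenyl ring swung round until both rings share a plane, and keep your eye on the chlorine. At the top of the barrier C7 of compound P faces N1 and C6 faces C2. Next, read off the angle along the path. The twist about C4-C5 of compound P goes from about 55° in the starting form to 8° at the top of the barrier and to about 60° in the final form. Then look at the contact the chlorine makes on its way past. Where C7 of compound P passes N1, Cl3···N1 closes to 2.91 Å at the top of the barrier.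

Next comes `[c:13]1([c:8](-[c:14]2[n:10]c3ccc(Br)c(n3[c:9]2NC2CCCCC2)C)[cH:11]ccc1)[Cl:12]`, compound Q. Here C8-C14 links the chlorophenyl ring to an imidazopyridine core whose pyridine ring carries a bromine and, on the neighbouring carbon, a methyl group; that methyl-bearing carbon is bonded to the ring-fusion nitrogen, and a cyclohexyl group again sits on an amine nitrogen. Around C8-C14 of compound Q, C13 bears a chlorine, C11 bears a hydrogen, C9 bears a nitrogen substituent and N10 is bare. Run the rotation in your head once again. At the top of the barrier C13 of compound Q faces N10 and C11 faces C9. The angle between the two ring planes of compound Q is about 50° in the starting form, 4° at the top of the barrier and about 65° in the final form. Where C13 of compound Q passes N10, the nearest approach is Cl12···N10 at 2.88 Å.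

Last is `CCCN(CCC)c1c(C)[n:20][c:21](-[c:18]2[c:16](ccc[cH:15]2)[Cl:17])[c:19]2ccccc12`, compound R. The bond C18-C21 ties the chlorophenyl ring to an isoquinoline core, with a methyl group on the carbon bonded to N20 and a dipropylamino group on the carbon after that. Next to the axis of compound R, C19 belongs to a fused ring, N20 is bare, C16 bears a chlorine and C15 bears a hydrogen. Swing this ring round in the same way. In the flat form of compound R C16 lines up with N20, and C15 with C19. The angle between the two ring planes of compound R reads 12° at the top of the barrier, against about 70° in the starting form and about 70° in the final form. Where C16 of compound R passes N20, the nearest approach is Cl17···N20 at 2.78 Å.

With the atoms in view, how do the barriers rank? Gas-phase electronic energy is meant, counted from the starting form. The calculation returns a 5.6 kcal/mol barrier for compound P, and it finds a saddle point 10.8 kcal/mol above the start for compound Q. Last on the list, it gives a 19.4 kcal/mol barrier for compound R. One starting conformer of each molecule was followed. Now compare the ends of each path with their starts. The end minus the start of compound P comes to 0.7 kcal/mol, and the two count as level. The step of compound Q ends 1.7 kcal/mol above its start. End minus start of compound R comes to 0.2 kcal/mol, and the two count as level. Each molecule has one computed saddle point here, and more may exist. Put the barriers side by side and you have your answer. The barriers rise in the order compound P, compound Q, compound R. Read the drawings once again before you assign that order to any one atom: compound Q carries its methyl group on the pyridine ring, and compound R has an isoquinoline core with a dipropylamino group. The molecules differ in more than the groups next to the axis. A last note concerns where the numbers come from. The potential approximates ωB97M-V with def2-TZVPD.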